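Which bonds have to be made and broken in `CO[CH:4](OC)[C:8](=[O:1])[N-:7][N+:3](C)(C)C>>CO[CH:4](OC)[N:7]=[C:8]=[O:1].C[N:3](C)C`, and between which labelled atoms?

The step drawn here, read from left to right, is a Curtius-type rearrangement of an N-acyl aminimide, the carbon group passing from the acyl carbon to nitrogen as the tertiary amine leaves.

C4-N7 forms. C4-C8 breaks, and N7-N3 breaks as well. C8-N7 rises to a double bond.

Now the atoms that carry these changes. The reactant is `CO[CH:4](OC)[C:8](=[O:1])[N-:7][N+:3](C)(C)C`. C4 bears one hydrogen and two methoxy groups, and its fourth bond runs to C8. C8 is the carbonyl carbon, double-bonded to O1 and single-bonded to N7. N7 has two neighbours, C8 and N3, and bears the formal negative charge. N3 bears the formal positive charge and three methyl groups. The two formal charges stand on adjacent nitrogens, and the molecule as a whole is neutral.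

One product is the isocyanate `CO[CH:4]([N:7]=[C:8]=[O:1])OC`. In it, N7 is bonded to C4 and C8, and C8 has a double bond to N7 and another to O1. The other product is trimethylamine, `C[N:3](C)C`, in which N3 is neutral and bears its three methyl groups. Neither product carries a formal charge.

Every barrier is taken from the reactant at its lowest located minimum; no structure was relaxed in a solvent model: each such model acts on the gas-phase geometries as they are; all barriers rest on electronic energies from B3LYP-D3(BJ)/def2-SVP. This step's barrier is 25.4 kcal/mol in the gas phase and 31.0 kcal/mol in a conductor-like polarizable continuum model of acetonitrile; that makes a shift of +5.6 kcal/mol. Across the 33 steps counted in this class, the barrier shifts by a median of +5.1 kcal/mol, in eight of ten steps by +4.3 kcal/mol to +6.0 kcal/mol; this step is one of the counted; it lies within that span. If a further step of this class is in question, add 5.1 kcal/mol to the value in the gas phase, and the result estimates that step's barrier in the conductor-like model of acetonitrile; the margin on that is 0.9 kcal/mol, the span's greatest distance from the median; the margin is on the shift alone, not on how true the continuum model is. This step's barrier by the rule is 25.4 kcal/mol plus 5.1 kcal/mol, which is 30.5 kcal/mol, while the conductor-like model of acetonitrile gives 31.0 kcal/mol, so that 0.5 kcal/mol lies between the two, inside the margin; without the 5.1 kcal/mol of the rule the gap is 5.6 kcal/mol. B3LYP-D3(BJ)/def2-SVP puts this step's gas-phase barrier too low: on the same geometries ωB97M-V/def2-TZVP gives 33.4 kcal/mol.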